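The reactant, `CO[C:7]([O:8][C@H:1](c1ccccc1F)[CH:9]=[CH2:3])=[CH2:6]`, holds six reacting atoms in an open chain: C6, C7, O8, C1, C9 and C3, with a double bond at each end. C1 carries a hydrogen and an ortho-fluorophenyl group, and it is bonded to O8 and to C9. C7 carries a methoxy group, is bonded to O8 and is doubly bonded to the methylene end C6. C9 is doubly bonded to the other methylene end, C3. In the drawn reaction, `CO[C:7]([O:8][C@H:1](c1ccccc1F)[CH:9]=[CH2:3])=[CH2:6]>>CO[C:7](=[O:8])[CH2:6][CH2:3]/[CH:9]=[CH:1]\c1ccccc1F`, C6-C3 forms and O8-C1 breaks. Across the same chain, C7-O8 rises to a double bond, C6-C7 drops to a single bond, C1-C9 rises to a double bond and C9-C3 drops to a single bond. The product has an ester group at C7 and an alkene at C1-C9 bearing the aryl group.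

Four rival paths make and break these same bonds, and they differ in two features. At the transition state the reacting atoms form a ring of six atoms, and this ring is a boat or a chair. The product is the Z-alkene `COC(=O)CC/C=C\c1ccccc1F` or the E-alkene `COC(=O)CC/C=C/c1ccccc1F`. The names are the boat Z-alkene path, the chair Z-alkene path, the boat E-alkene path and the chair E-alkene path.

From these structures the forecaster expected that the chair E-alkene path would have the lowest barrier. It reasoned that a pseudo-equatorial aryl group in a chair would be the least demanding arrangement. The forecaster thought that a pseudo-axial aryl group in the chair would raise the barrier and would lead to the Z-alkene. The forecaster argued that a boat would suffer eclipsing along the forming and breaking bonds, and that this defect would outweigh one axial substituent. The boat E-alkene path should then have a barrier above that of the chair Z-alkene path. The forecaster reasoned that the boat Z-alkene path would combine both penalties and would have the highest barrier.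

Here the level is ωB97M-V/def2-TZVP//B3LYP-D3(BJ)/def2-SVP in the gas phase, energies are told in electronic energy and a barrier is measured from the reactant at its lowest located minimum, save where something else is named. As for the four barriers, the blind forecast that the barriers would rise in the order the chair E-alkene path, the chair Z-alkene path, the boat E-alkene path and the boat Z-alkene path does not hold: in rising order of the barrier in electronic energy above the reactant at its lowest located minimum at ωB97M-V/def2-TZVP//B3LYP-D3(BJ)/def2-SVP in the gas phase: the chair E-alkene path, 22.4 kcal/mol; the boat E-alkene path, 25.1 kcal/mol; the chair Z-alkene path, 26.5 kcal/mol; the boat Z-alkene path, 29.3 kcal/mol.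

For the pair that ends in the E-alkene, the chair E-alkene path is favoured over the boat E-alkene path, of the paths computed. In numbers, the barrier in electronic energy above the reactant at its lowest located minimum at ωB97M-V/def2-TZVP//B3LYP-D3(BJ)/def2-SVP in the gas phase of the chair E-alkene path lies 2.7 kcal/mol below that of the boat E-alkene path. The two Z-alkene paths can be set beside the same reference: the barrier in electronic energy above the reactant at its lowest located minimum at ωB97M-V/def2-TZVP//B3LYP-D3(BJ)/def2-SVP in the gas phase of the chair E-alkene path lies 4.1 kcal/mol below that of the chair Z-alkene path. For the boat shape of that alkene, the barrier in electronic energy above the reactant at its lowest located minimum at ωB97M-V/def2-TZVP//B3LYP-D3(BJ)/def2-SVP in the gas phase of the chair E-alkene path lies 6.9 kcal/mol below that of the boat Z-alkene path.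

What do the four transition states look like? By bond order is meant the Wiberg bond order in the IAO basis, by charge the IAO charge, at B3LYP-D3(BJ)/def2-SVP. As for position along the path, the transition state is early in all four paths. Bond by bond, C6-C3 stands at 19% of its change in bond order at the transition state of the chair E-alkene path, and O8-C1 stands at 49% of its change in bond order. The same two bonds can be followed elsewhere: C6-C3 stands at 15% of its change in bond order at the transition state of the boat E-alkene path, and O8-C1 stands at 48% of its change in bond order. Next come the Z-alkene paths, where C6-C3 stands at 19% of its change in bond order at the transition state of the chair Z-alkene path, and O8-C1 stands at 47% of its change in bond order. In the boat shape, C6-C3 stands at 22% of its change in bond order at the transition state of the boat Z-alkene path, and O8-C1 stands at 50% of its change in bond order. Read across the pair of bonds, at the transition state of the boat Z-alkene path, C6-C3 is less advanced than O8-C1.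

The charge on O8 can be read across the series. The E-alkene paths show a charge of -0.45 e on O8 at the transition state of the chair E-alkene path and a charge of -0.45 e on O8 at the transition state of the boat E-alkene path. The Z-alkene paths show a charge of -0.44 e on O8 at the transition state of the chair Z-alkene path and a charge of -0.46 e on O8 at the transition state of the boat Z-alkene path.

Now the products. In rising order of the reaction energy in electronic energy between the reactant and the product, each at its lowest located minimum at ωB97M-V/def2-TZVP//B3LYP-D3(BJ)/def2-SVP in the gas phase: the boat E-alkene path, -37.8 kcal/mol, and the chair E-alkene path, -37.6 kcal/mol, and the boat Z-alkene path, -37.2 kcal/mol, and the chair Z-alkene path, -37.2 kcal/mol, about the same.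

The energies of the geometry stage can be read for the E-alkene pair as well. First comes a barrier on the chair E-alkene path of 16.6 kcal/mol in electronic energy above the reactant at its lowest located minimum at B3LYP-D3(BJ)/def2-SVP in the gas phase. Beside it stands a barrier on the boat E-alkene path of 19.1 kcal/mol in electronic energy above the reactant at its lowest located minimum at B3LYP-D3(BJ)/def2-SVP in the gas phase.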